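I start where the forecaster started. The forecaster pictured a methyl group that would have to travel. I write the reactant down: `C[N:2]([N:7]=O)[C:1](=O)[CH3:5]`. C5 is the acetyl methyl carbon and it sits on the carbonyl carbon C1. C1 is bonded to N2, and N2 bears the nitroso nitrogen N7. The products are `C[N:2]=[C:1]=O` and `O=[N:7][CH3:5]`. I read off what must change. C5-C1 breaks. N2-N7 breaks. C5-N7 forms. The reacting atoms C1, N2, N7 and C5 form a ring of four atoms at the transition state.

Now the forecaster's reasoning, kept brief. The forecaster judged methyl to be a poor migrating group next to hydrogen. It reasoned that the transferring orbital of the carbon would be directional, and that the carbon would have to bridge two centres lying close to each other. The forecaster thought the four-centre arrangement would cost a great deal in bent angles. It reasoned that the gain from the isocyanate bonds and from giving up the nitrogen-nitrogen bond would arrive only towards the end of the path, so that the saddle would profit little. The barrier was therefore expected to be high. The methyl was expected to be roughly midway in its flight. The bond to C1 should be stretched beyond an ordinary single bond. The forecaster reasoned that the bond to N7 would be somewhat longer still, because the nitroso nitrogen would be the poorer acceptor at that stage and the nitrogen-nitrogen bond would be lengthening too. Weighing breaking against forming, the forecaster expected a saddle in the middle of the path.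

I go to the geometry. I take the leaving side of the methyl, where the optimised reactant has a C5-C1 distance of 1.51 Å at the reactant end of the path. At the saddle point I find a C5-C1 distance of 2.12 Å at the transition state. On that length, the forecast of 2.05 Å for C5-C1 was 0.07 Å too short, which counts as a hit. Then the arriving side. The saddle point shows a C5-N7 distance of 2.12 Å, against a C5-N7 distance of 1.47 Å at the product end of the path. The blind forecast of 2.15 Å for C5-N7 at the transition state was 0.03 Å too long, which counts as a hit. The third bond is N2-N7. Its course runs between an N2-N7 distance of 1.35 Å at the reactant end of the path and an N2-N7 distance of 1.90 Å at the transition state.

How far has each bond come? A word on terms: by bond order is meant the Wiberg bond order in the IAO basis, by charge the IAO charge, at B3LYP-D3(BJ)/def2-SVP. For the new bond, C5-N7 has covered 41% of the way to its product bond order at the transition state. For the methyl's old bond, C5-C1 has covered 65% of the way to its product bond order. For the nitrogen pair, N2-N7 has covered 63% of the way to its product bond order. Over all of them, the three forming and breaking bonds have made 56% of their change in bond order on average. As to where the saddle lies, the blind forecast that the transition state would be central holds: this is a central transition state.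

Now I need energies, and I fix the convention once: what follows is electronic energy at ωB97M-V/def2-TZVP on geometries from B3LYP-D3(BJ)/def2-SVP in the gas phase wherever nothing else is named, with each barrier counted from the minimum at the reactant end of the path. Between its two ends the path has a 19.4 kcal/mol reaction energy in electronic energy between the minima at the two ends of the path at ωB97M-V/def2-TZVP//B3LYP-D3(BJ)/def2-SVP in the gas phase. The climb to the four-membered saddle comes out as an 83.9 kcal/mol barrier in electronic energy above the minimum at the reactant end of the path at ωB97M-V/def2-TZVP//B3LYP-D3(BJ)/def2-SVP in the gas phase. Against that figure, the blind forecast of 52.0 kcal/mol for the barrier in electronic energy above the minimum at the reactant end of the path at ωB97M-V/def2-TZVP//B3LYP-D3(BJ)/def2-SVP in the gas phase was 31.9 kcal/mol too low.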